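Notes to self, reading the groups at the reacting atoms straight off the drawing: `COC(=O)[c:1]1c(=O)o[cH:6][cH:9][cH:3]1.c1csc([CH:8]=[CH2:7])n1>>COC(=O)[C@@:1]12C(=O)O[C@@H:6]([CH:9]=[CH:3]1)[CH2:7][C@H:8]2c1nccs1`. The step drawn here, read from left to right, is a Diels-Alder reaction of a 2-pyrone with an alkene.

The pyrone `COC(=O)[c:1]1[cH:3][cH:9][cH:6]oc1=O` has a six-membered ring made of C1, C3, C9, C6, the ring oxygen and the ring carbonyl carbon. C1 carries the methyl ester group, has the ring carbonyl carbon as a neighbour and has no hydrogen. C6 carries one hydrogen and is bonded to the ring oxygen. C3 and C9 lie between these two ends of the diene and carry one hydrogen each. The alkene `[CH2:7]=[CH:8]c1nccs1` supplies C8 and C7. C8 carries one hydrogen and the thiazole ring, attached through the ring carbon that lies between sulfur and nitrogen. C7 is a methylene end with no group on it.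

Two bonds form. C1-C8 forms between the carbon with the ester group and the carbon with the thiazole ring. C6-C7 forms between the carbon with the ring oxygen and the methylene end. Inside the diene, C3-C9 rises to a double bond. C1-C3 drops to a single bond, and C9-C6 drops to a single bond. In the alkene, C8-C7 drops to a single bond.

The product `COC(=O)[C@@:1]12[CH:3]=[CH:9][C@@H:6]([CH2:7][C@H:8]1c1nccs1)OC2=O` holds a new six-membered carbocycle, bridged by the lactone link of the old ring. C1 is now a quaternary carbon that keeps the ester group, C6 has hydrogen, the ring oxygen and its new link to C7, and C8 keeps the thiazole ring.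

On geometries from B3LYP-D3(BJ)/def2-SVP throughout: electronic energies in the gas phase, with barriers from the separated molecules. The barrier of this step: 7.7 kcal/mol at B3LYP-D3(BJ)/def2-SVP; 14.7 kcal/mol at ωB97M-V/def2-TZVP; the move, +7.0 kcal/mol. Over 31 steps of the class, computed alike, that change has a median of +4.8 kcal/mol; its middle eight tenths run from +3.9 kcal/mol to +6.6 kcal/mol: this step lies over the upper end of that span. The barrier at B3LYP-D3(BJ)/def2-SVP with the class's median added came within 1.8 kcal/mol of the barrier at ωB97M-V/def2-TZVP in eight of ten or more of these steps: allow for as much on a next step of the class. For this step the sum is 12.5 kcal/mol and the barrier at ωB97M-V/def2-TZVP 14.7 kcal/mol: 2.2 kcal/mol apart, outside the allowance.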